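How do I read this ring of three oxygens and two carbons, and what barrier belongs to its splitting?

Start with the groups, as they are drawn in `CC(C)(C)[C@@H:3]1[O:1][O:2][O:4][C@H:8]1C`. C3 carries a tert-butyl group and one hydrogen, and C8 carries a methyl group and one hydrogen. Both ring carbons are stereocentres, and they are bonded to each other. The remaining ring atoms form a chain of three oxygens, O1, O2 and O4, with O1 attached to C3 and O4 attached to C8. Count around the ring and you get five atoms, and every one of them is uncharged as drawn.

Now put the reactant beside its products: `CC(C)(C)[C@@H:3]1[O:1][O:2][O:4][C@H:8]1C>>C/[CH:8]=[O+:4]/[O-:2].CC(C)(C)[CH:3]=[O:1]`.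

The step drawn here, read from left to right, is a cycloreversion of a primary ozonide to a carbonyl oxide and a carbonyl compound.

Read the change off the labels. Two bonds of the ring break in this step: C8-C3, which joins the two carbons, and O2-O1, which lies inside the oxygen chain. The ring is gone, and two separate molecules stand in its place. O2 remains attached to O4, and that pair of oxygens stays on C8, the carbon with the methyl group. C8-O4 rises to a double bond, O4 now bears a formal positive charge, and O2 is a terminal oxygen with a formal negative charge. This is the carbonyl oxide, `C/C=[O+]/[O-]`. O1 stays on C3, the carbon with the tert-butyl group, and O1-C3 rises to a double bond. This is the neutral carbonyl compound, `CC(C)(C)C=O`.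

In this class one molecule passes through the saddle point; level, geometries and harmonic frequencies: B3LYP-D3(BJ)/def2-SVP, gas phase; both barriers count from the reactant at its lowest located minimum.

Zero-point energy is what a molecule's vibrations keep at absolute zero; a barrier takes in its change from starting point to saddle point.

This reaction's barrier: 17.6 kcal/mol in electronic energy, 15.4 kcal/mol with zero-point energy; the correction is -2.2 kcal/mol.

32 reactions of the class are counted: their median correction is -2.0 kcal/mol, and four of five run from -2.3 kcal/mol to -1.8 kcal/mol.

For a further reaction of the class: its electronic barrier less 2.0 kcal/mol, margin 0.3 kcal/mol: enough in at least four of five counted reactions.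

17.6 kcal/mol less 2.0 kcal/mol leaves 15.6 kcal/mol; computed: 15.4 kcal/mol; the gap, 0.2 kcal/mol, lies inside the margin.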